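At the reactant end of the path, with every bond still as drawn on the left, there are two molecules, the azide `N#CCN=[N+]=[N-]` and the alkyne `C#Cc1ccc(F)cc1`. The whole change is written `N#CC[N:9]=[N+:5]=[N-:2].Fc1ccc([C:7]#[CH:8])cc1>>N#CC[n:9]1[n:5][n:2][c:7](-c2ccc(F)cc2)[cH:8]1`. The step drawn here, read from left to right, is a 1,3-dipolar cycloaddition of an azide to an alkyne.

Start with the azide. Its three nitrogens form an unbranched chain, N9, N5, N2, and the drawing gives N5 a formal positive charge and N2 a formal negative one. N9 is the inner end of that chain: it carries a methylene group, and that methylene carries a cyano group. N2 is the outer end and carries nothing else. The cyano group is thus one carbon away from N9, and it is drawn the same on both sides of the arrow.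

Now the alkyne. C7 and C8 are joined by a triple bond. C8 is the terminal carbon and carries one hydrogen. C7 carries a benzene ring, and that ring has a fluorine at the para position, opposite the ring carbon that bears C7. The hydrogen stays on C8 in the product, and the fluorine stays on its benzene ring.

Which atoms meet? Two new bonds are needed. N9-C8 forms, joining the substituted nitrogen to the terminal carbon. N2-C7 forms, joining the outer nitrogen to the carbon that bears the fluorophenyl group. No bond breaks outright: the three nitrogens remain one chain, and C7 stays bonded to C8. C8-C7 is a triple bond on the left and a ring bond on the right. N5-N2 is a bond of the azide chain on the left and a ring bond on the right.

The five atoms N9, N5, N2, C7 and C8 make up a five-membered ring in the product, a triazole, and the formal charges of the azide are gone. In this ring N9 bears the methylene with its cyano group, C7 bears the fluorophenyl group, C8 bears its hydrogen, and N5 and N2 carry no group. C8, with its hydrogen, stands between the two substituted ring atoms.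

Counted from the complex of the two partners, the energies are electronic, at B3LYP-D3(BJ)/def2-SVP in the gas phase; how far a bond has come is measured by the share made of its change in Wiberg bond order from end to end of the path. The barrier comes to 19.4 kcal/mol, the reaction energy to -69.6 kcal/mol. The saddle point in numbers: N9-C8 2.18 Å (bond order 0.28) and N2-C7 2.25 Å (bond order 0.27). The 145 steps of its class, computed alike, have a median of 22% for how far the two forming bonds have come at the saddle point, and eight of ten lie between 21% and 24%; here it is 21% on the mean: this step lies at the lower edge of that span, within a point of its end. Of these steps the half with a reaction energy of -66.6 kcal/mol or under has its saddle points at a median of 21%, the other half at 22%: within a point of each other: in this class the two halves do not part; this step is of the more downhill half. Its class beside two others computed alike, in the order of their median reaction energies; each gives that median and the median of how far the bonds have come at the saddle points: this step's own class, 145 steps: -66.6 kcal/mol, 22%; 251 steps of the kind a [2+2] cycloaddition of two ketenes to a 4-alkylidene beta-lactone (the diketene type): -30.8 kcal/mol, 33%; 143 steps of the kind a [2+2] cycloreversion of a beta-lactone to a ketene and a carbonyl compound: +25.4 kcal/mol, 62%. Within 2 points of the median of this step's class: there lie eight of ten or more of its steps, and so much a next step of the class has to allow for.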